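`CC[C:2]#[N+:3][O-:4].COC(=O)[C:9](CO)=[CH2:6]`

Ring first: at the saddle point the reacting atoms C2, N3, O4, C9 and C6 form a ring of five atoms, with the ester carbonyl group s-trans to the reacting C6-C9 double bond. The whole step is `CC[C:2]#[N+:3][O-:4].COC(=O)[C:9](CO)=[CH2:6]>>CC[C:2]1=[N:3][O:4][C@:9](CO)(C(=O)OC)[CH2:6]1`.

Reading the partners off the drawings. The one reactant, `CC[C:2]#[N+:3][O-:4]`, carries an ethyl group on C2, a formal positive charge on N3 and a formal negative charge on O4. The other reactant, `COC(=O)[C:9](CO)=[CH2:6]`, has a methylene end, C6, and a carbon C9 that bears both the hydroxymethyl group and the methyl ester group. Two bonds form: C2-C6 is a new bond, and O4-C9 is a new bond. Inside the nitrile oxide, C2-N3 drops to a double bond. In the alkene, C6-C9 drops to a single bond. The product `CC[C:2]1=[N:3][O:4][C@:9](CO)(C(=O)OC)[CH2:6]1` holds these same atoms in a five-membered ring as drawn, and C9 ends up as a stereocentre carrying oxygen, the hydroxymethyl group, the ester group and the ring methylene.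

Note to self on how the geometries were made: the saddle point and the minima on both sides were optimised at B3LYP-D3(BJ)/def2-SVP in the gas phase. Every other level is a single point on those structures.

What is open? How high is the barrier of this step, and by how much does the number differ when another level is put on the same set of structures? For the convention, what follows is electronic energy at B3LYP-D3(BJ)/def2-SVP in the gas phase wherever nothing else is named, with each barrier counted from the separated molecules.

Shifts before absolute values, taking the levels in the order of their names. With the same basis set and the plain version of the method, going from B3LYP-D3(BJ)/def2-SVP to B3LYP/def2-SVP//B3LYP-D3(BJ)/def2-SVP, in electronic energy in the gas phase, raises the barrier, counted from the separated molecules, by 7.2 kcal/mol. Keeping the geometry's own method and changing only the basis set, going from B3LYP-D3(BJ)/def2-SVP to B3LYP-D3(BJ)/def2-TZVP//B3LYP-D3(BJ)/def2-SVP, in electronic energy in the gas phase, raises the barrier, counted from the separated molecules, by 3.3 kcal/mol. For the remaining level, going from B3LYP-D3(BJ)/def2-SVP to M06-2X/def2-TZVP//B3LYP-D3(BJ)/def2-SVP, in electronic energy in the gas phase, raises the barrier, counted from the separated molecules, by 8.2 kcal/mol.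

Now the barriers themselves, same order. At the geometry's own level the calculation finds a barrier of 4.9 kcal/mol in electronic energy above the separated molecules at B3LYP-D3(BJ)/def2-SVP in the gas phase. The next entry in my notes is a barrier of 12.2 kcal/mol in electronic energy above the separated molecules at B3LYP/def2-SVP//B3LYP-D3(BJ)/def2-SVP in the gas phase. Then comes a barrier of 8.2 kcal/mol in electronic energy above the separated molecules at B3LYP-D3(BJ)/def2-TZVP//B3LYP-D3(BJ)/def2-SVP in the gas phase. The list of barriers closes with a barrier of 13.1 kcal/mol in electronic energy above the separated molecules at M06-2X/def2-TZVP//B3LYP-D3(BJ)/def2-SVP in the gas phase.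

How much energy is set free once the two new bonds are made? Reaction energies, same order again. The optimisation level yields a -43.4 kcal/mol reaction energy in electronic energy between the separate, relaxed molecules of the two sides at B3LYP-D3(BJ)/def2-SVP in the gas phase. The single points on those structures give a -36.7 kcal/mol reaction energy in electronic energy between the separate, relaxed molecules of the two sides at B3LYP/def2-SVP//B3LYP-D3(BJ)/def2-SVP in the gas phase, then a -37.9 kcal/mol reaction energy in electronic energy between the separate, relaxed molecules of the two sides at B3LYP-D3(BJ)/def2-TZVP//B3LYP-D3(BJ)/def2-SVP in the gas phase. For the remaining level the computed value is a -45.4 kcal/mol reaction energy in electronic energy between the separate, relaxed molecules of the two sides at M06-2X/def2-TZVP//B3LYP-D3(BJ)/def2-SVP in the gas phase.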